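`N#CC/C=[C:4]1\[CH2:1][C:8](=O)[O:7]1`

Notes to self, reacting atoms up front. C4 sits in a ring and carries an exocyclic double bond to a carbon with one hydrogen and a cyanomethyl group; C4 itself has no hydrogen. C1 is a ring methylene with two hydrogens and nothing else on it. C8 is the ring carbonyl carbon, with its carbonyl oxygen outside the ring and O7 inside, so C8 and O7 make up the ester group. O7 is bonded to C4 as well.

The step as drawn: `N#CC/C=[C:4]1\[CH2:1][C:8](=O)[O:7]1>>N#CCC=[C:4]=[O:7].O=[C:8]=[CH2:1]`.

As drawn, from left to right, this step is a [2+2] cycloreversion of a 4-alkylidene beta-lactone to two ketenes.

The reactant is one molecule and holds a four-membered ring. Going round it: C1 to C4, C4 to O7, O7 to C8, C8 back to C1. Every ring bond changes. C1-C4 breaks and C8-O7 breaks; these two share no atom. C1-C8 rises to a double bond, and O7-C4 rises to a double bond. No pair of atoms gets a bond it lacked in the reactant. No hydrogen changes its atom. The double bond from C4 to the alkene carbon is drawn double on both sides, and the cyano group and the methylene next to it stay as drawn.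

Two molecules stand on the right, and the ring is gone. C4 now bears O7 through a double bond, beside its double bond to the alkene carbon: this is the ketene with the cyanomethyl group. C8 now bears C1 through a double bond, beside its carbonyl oxygen, and C1 is a terminal methylene: this is the unsubstituted ketene.

In this class one molecule passes through the saddle point; level, geometries and harmonic frequencies: B3LYP-D3(BJ)/def2-SVP; an ideal gas, 298.15 K, 1 atm; barriers count from the reactant at its lowest located minimum.

Added here are the changes in zero-point energy and thermal enthalpy and the entropy term, which is minus the temperature times the change in entropy.

In electronic energy 48.2 kcal/mol, in free energy 44.1 kcal/mol: this reaction's correction comes to -4.1 kcal/mol.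

The entropy term alone comes to -1.4 kcal/mol: a single molecule keeps its translation and nearly all its rotation on the way to the saddle point.

55 reactions of the class are counted: their median correction is -3.2 kcal/mol, and four of five run from -3.7 kcal/mol to -2.8 kcal/mol; here it lies under that range.

Among these reactions a correction of -3.2 kcal/mol brought the electronic barrier to the one in free energy, within a margin of 0.5 kcal/mol, in at least four cases in five.

Here: 48.2 kcal/mol less 3.2 kcal/mol leaves 45.0 kcal/mol, against 44.1 kcal/mol computed: 0.9 kcal/mol apart, outside the margin.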